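`COC(=O)[C@:11]12[CH:3]=[CH:8][C@H:6]([C:7](=O)[O:5]1)[C:2](C)=[CH:9]2`

Two bonds have to break in this step, C6-C7 and C11-O5, and the drawing marks no new bond that forms. Put the reaction in front of you: `COC(=O)[C@:11]12[CH:3]=[CH:8][C@H:6]([C:7](=O)[O:5]1)[C:2](C)=[CH:9]2>>COC(=O)[c:11]1[cH:3][cH:8][cH:6][c:2](C)[cH:9]1.O=[C:7]=[O:5]`. As drawn, from left to right, this step is a retro-Diels-Alder loss of carbon dioxide from the bicyclic adduct of a 2-pyrone and an alkyne.

Now read the left side with me, atom by atom. C11 carries the ester group and is bonded to O5, C3 and C9. C6 carries one hydrogen and is bonded to C7, C8 and C2. C7 is a carbonyl carbon joined to O5, so C7 and O5 are a bridge of two atoms between C6 and C11. Walk from C11 to C6 along the other two routes and you pass C3 and C8 on one, C9 and C2 on the other. C2 carries the methyl group. Count C11, C3, C8, C6, C2 and C9 and you have a six-membered carbon ring, with C8-C3 and C2-C9 drawn as double bonds and C6-C8, C6-C2, C3-C11 and C11-C9 drawn as single bonds. On the right you find that same ring of six carbons, still holding the ester group on C11 and the methyl group on C2, and a separate molecule of carbon dioxide made of C7, O5 and the carbonyl oxygen.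

Two conventions, and then we walk the path. By bond order is meant the Wiberg bond order in the IAO basis, by charge the IAO charge. Unless something else is named, an energy here is an electronic energy at B3LYP-D3(BJ)/def2-SVP in the gas phase, and a barrier is counted from the minimum at the reactant end of the path.

Take C6-C7 and C11-O5 as your two gauges, and read them at the opening point: 5% into the stretch of the path in which the bonds change, the electronic energy at B3LYP-D3(BJ)/def2-SVP in the gas phase stands at 4.6 kcal/mol above the minimum at the reactant end of the path; C6-C7 is 1.57 Å long (bond order 0.88), C11-O5 is 1.63 Å long (0.77).

Where does the transition state lie? The transition state comes at 32% of the stretch of the path in which the bonds change. How high is the climb to it? The calculation gives an 11.4 kcal/mol barrier in electronic energy above the minimum at the reactant end of the path at B3LYP-D3(BJ)/def2-SVP in the gas phase. Right beside it stands a 16.8 kcal/mol barrier in electronic energy above the minimum at the reactant end of the path at ωB97M-V/def2-TZVP//B3LYP-D3(BJ)/def2-SVP in the gas phase.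

And what do C6-C7 and C11-O5 look like at that saddle point? 32% into the stretch of the path in which the bonds change, the electronic energy at B3LYP-D3(BJ)/def2-SVP in the gas phase stands at 11.4 kcal/mol above the minimum at the reactant end of the path; C6-C7 is 1.70 Å long (bond order 0.71), C11-O5 is 1.92 Å long (0.46). Which of the two bonds has come further there? At the transition state, C11-O5 is further along than C6-C7. And how far have the two come by then, in bond order? The two breaking bonds have made 35% of their change in bond order at the transition state, on average: by that measure (under 40% early, over 60% late) it is early; where it lies on the way, in per cent of the stretch, is another measure.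

Do C6-C7 and C11-O5 change together, or one after the other? Along the path C11-O5 changes before C6-C7. C11-O5 reaches half of its change at 34% of the stretch of the path in which the bonds change, and C6-C7 reaches half of its change at 53% of that stretch. Along the path the bonds change in one stage.

Now turn to the other side of the saddle, and keep your eye on C6-C7 and C11-O5 once more: 98% into the stretch of the path in which the bonds change, the electronic energy at B3LYP-D3(BJ)/def2-SVP in the gas phase stands at 28.8 kcal/mol below the minimum at the reactant end of the path; C6-C7 is 2.38 Å long (bond order 0.08), C11-O5 is 2.37 Å long (0.02). At 98% of that stretch the path is not yet at its end: the energy there lies 29.7 kcal/mol above the minimum at the product end of the path. For the step as a whole, the calculation arrives at a reaction energy of -58.5 kcal/mol in electronic energy between the minima at the two ends of the path at B3LYP-D3(BJ)/def2-SVP in the gas phase. This step's reaction energy is better taken from ωB97M-V/def2-TZVP, which on the same geometries gives -51.2 kcal/mol.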